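Start with what the forecaster had on the desk, and what it lacked. It had the drawn structures, the list of bonds that change, the method and the medium. It had no length, no energy and no bond order from any calculation. You are now in the same position, so look at the reactant, `O=C1C[CH:4]([OH:9])C1`. A ring of four carbon atoms carries a ketone on one corner and, on the opposite corner C4, a hydroxyl group and a hydrogen atom H4. The products are `[H][H]` and the diketone `O=C1CC(=O)C1`.

What has to happen? C4-H4 breaks, O9-H9 breaks, and H9-H4 forms. The link between O9 and C4 is drawn single in the reactant and double in the product. The four atoms H9, O9, C4 and H4 make up the ring of reacting atoms at the transition state.

How did the forecaster get from there to a barrier? The forecaster pictured the two hydrogens being pushed toward each other across the carbon-oxygen bond in a tight ring. It reasoned that the two hydrogens would approach in a geometry badly suited for overlap. It also thought that the new pi bond could develop only after both hydrogens had largely left. The forecaster concluded that the climb should be very high. The carbon ring was expected to change the matter only slightly, and the ketone across the ring should likewise have a small net effect. The forecaster therefore expected a barrier close to its generic value for the loss of hydrogen from an alcohol.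

And the geometry? The forecaster expected C4-H4 to be strongly stretched at the saddle. It reasoned that O9-H9 would stretch somewhat less in absolute terms because it thought this the stronger and shorter bond. With the breaking bonds partly stretched, the forecaster judged that the transition state should sit in the middle of the path.

Now to the calculation, geometry first. You begin with the bond from carbon to hydrogen, where the optimised structures have C4-H4 measuring 1.11 Å at the reactant end of the path and C4-H4 measuring 1.49 Å at the transition state. On this distance, the forecast of 1.52 Å for C4-H4 is 0.03 Å longer than the calculated value and counts as a hit. What about the hydroxyl bond? Here the computed structures show O9-H9 measuring 0.97 Å at the reactant end of the path and O9-H9 measuring 1.37 Å at the transition state. The forecast of 1.26 Å for O9-H9 is 0.11 Å shorter than the calculated value and counts as a hit. The two hydrogens themselves stand with H9-H4 measuring 1.02 Å, and the finished molecule has H9-H4 measuring 0.76 Å at the product end of the path.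

How far along is each bond? One convention before you read on: the bond orders are of Wiberg's kind, in the IAO basis and the charges are IAO charges, at B3LYP-D3(BJ)/def2-SVP. In that measure O9-H9 has covered 78% of the way to its product bond order at the transition state, and C4-H4 has covered 60% of the way to its product bond order. For the new bond, H9-H4 has covered 27% of the way to its product bond order. Over all of them, on average the three forming and breaking bonds stand at 55% of their change in bond order. Where does that place the saddle point? The blind forecast that the transition state would be central holds: the transition state is central.

Is this point a true saddle on one continuous route? The frequency analysis returns a single imaginary frequency of 2192i cm-1, and the path has a single stage.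

That leaves the height. For the energies, the level is ωB97M-V/def2-TZVP//B3LYP-D3(BJ)/def2-SVP in the gas phase and the energies are given in electronic energy, unless something else is named; a barrier is counted from the minimum at the reactant end of the path. The products end with a reaction energy of 22.5 kcal/mol in electronic energy between the minima at the two ends of the path at ωB97M-V/def2-TZVP//B3LYP-D3(BJ)/def2-SVP in the gas phase. The climb to the four-atom ring comes out as a barrier of 90.8 kcal/mol in electronic energy above the minimum at the reactant end of the path at ωB97M-V/def2-TZVP//B3LYP-D3(BJ)/def2-SVP in the gas phase. As to that height, the blind forecast of 82.0 kcal/mol for the barrier in electronic energy above the minimum at the reactant end of the path at ωB97M-V/def2-TZVP//B3LYP-D3(BJ)/def2-SVP in the gas phase lies 8.8 kcal/mol under the calculated value.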